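Look at the step as drawn, class: `FC(F)[C:8](C(F)F)=[O+:7][O-:5].N#Cc1cccc(C[OH:3])c1>>N#Cc1cccc(C[O:3][C:8](C(F)F)(C(F)F)[O:7][OH:5])c1`. What sits on the reacting atoms? C8 carries two difluoromethyl groups and is double-bonded to O7. O7 bears a formal positive charge and is joined to O5, which bears a formal negative charge. On the other side, O3 carries H3 and a methylene group, and that methylene group stands on a benzene ring that also has a cyano group. Partner A is `[O-:5][O+:7]=[C:8](C(F)F)C(F)F`, which bears O5, O7 and C8, and partner B is `N#Cc1cccc(C[OH:3])c1`, which bears O3 and H3. The step drawn here, read from left to right, is an addition of the O-H bond of a single water or alcohol molecule across a carbonyl oxide, computed in the gas phase.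

Now read the bonds off the drawing. You need C8-O3 to form and O5-H3 to form, while O3-H3 breaks, and C8-O7 drops to a single bond. In the product, C8 carries O3 and O7, O7 carries O5, and O5 carries the former H3. That leaves you with some open questions. How long are these bonds at the saddle point? How far has each one come? Which partner gives electrons, and how high is the barrier?

Take the lengths. The optimised structure has C8-O3 at 2.09 Å and O5-H3 at 1.58 Å and O3-H3 at 1.03 Å at the transition state. For scale, take O3-H3 measuring 0.98 Å at the reactant end of the path, C8-O3 measuring 1.39 Å at the product end of the path and O5-H3 measuring 0.97 Å.

How far has each bond come? By bond order is meant the Wiberg bond order in the IAO basis, by charge the IAO charge, at B3LYP-D3(BJ)/def2-SVP. C8-O3 has made 26% of its change in bond order at the transition state, and O5-H3 has made 13% of its change in bond order. What about the bond that breaks? O3-H3 has made 13% of its change in bond order. O5-H3 and O3-H3 are about equally far along at the transition state, and along the path O5-H3 and O3-H3 change together. And C8-O7? The saddle point has a C8-O7 bond order of 1.43 at the transition state. On average the three forming and breaking bonds stand at 17% of their change in bond order, and the saddle point is early. What shape does the path take? The path has a single stage.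

Which partner gives electrons? Partner B has given up 0.10 e of charge at the transition state, and partner A has taken up 0.10 e of charge at the transition state.

What does it cost to bend each partner into shape? Before you read any energy, note the convention: unless something else is named, an energy here is an electronic energy with zero-point energy at ωB97M-V/def2-TZVP on geometries from B3LYP-D3(BJ)/def2-SVP in the gas phase and a barrier is counted from the separated molecules. For the bending, the electronic distortion energy of partner B at B3LYP-D3(BJ)/def2-SVP in the gas phase, 3.9 kcal/mol, is smaller than that of partner A, 12.7 kcal/mol.

So how high is the barrier? The calculation gives a barrier of -6.6 kcal/mol above the separated molecules, in electronic energy with zero-point energy at ωB97M-V/def2-TZVP//B3LYP-D3(BJ)/def2-SVP in the gas phase. Beside it stands a barrier of 2.5 kcal/mol above the complex of the two partners, in electronic energy with zero-point energy at ωB97M-V/def2-TZVP//B3LYP-D3(BJ)/def2-SVP in the gas phase. Counted from the separated molecules this barrier is negative: the two first bind to a complex 9.1 kcal/mol below them, and the saddle point still lies below where they started. And where does the step end? It closes with a reaction energy of -55.3 kcal/mol between the separate, relaxed molecules of the two sides, in electronic energy with zero-point energy at ωB97M-V/def2-TZVP//B3LYP-D3(BJ)/def2-SVP in the gas phase.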